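As drawn, the reactant `C[CH:4]([CH3:2])[C:3](N)(O)[O:7]N` carries three heteroatom groups on one carbon. C3 bears an amino group, a hydroxyl group and the aminooxy group, the latter attached through O7. The neighbouring carbon C4 bears one hydrogen and two methyl groups, one of which is C2. In the product `C[CH:4]([O:7]N)[C:3](N)(O)[CH3:2]` the two carbons have exchanged one substituent each. The bond C3-O7 breaks and the bond C4-O7 forms, so the aminooxy group ends on C4. The bond C4-C2 breaks and the bond C3-C2 forms, so the methyl group ends on C3. Nothing is added and nothing leaves. The reacting atoms C2, C3, C4 and O7 form a ring of four atoms at the transition state.

From the structures alone, a forecaster expected this double shift to be costly in a neutral, closed-shell molecule. The forecaster reasoned that a methyl group has neither a lone pair nor a pi system to support a bridging position between two carbons. It reasoned that C4-C2 would therefore have to stretch considerably before C3-C2 could take over, so that the breaking of C4-C2 should be the earlier of the two carbon-carbon changes. The forecaster thought the aminooxy group would be easier to move, since the lone pairs on oxygen could support a bridge. The oxygen shift was expected to run ahead of the methyl shift, and the path was expected to fall into two stages. The forecaster judged that the exchange should be roughly thermoneutral, and it concluded that the transition state would therefore lie near the middle of the path. The barrier was expected to be that of an uncatalysed methyl shift of this kind.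

Two conventions apply to what follows. For the energies, the level is B3LYP-D3(BJ)/def2-SVP in the gas phase and the energies are given in electronic energy, unless something else is named; a barrier is counted from the minimum at the reactant end of the path. For the bonds, by bond order is meant the Wiberg bond order in the IAO basis.

The path is followed from the reactant end, and the bond to watch at its start is the one between C3 and the aminooxy oxygen. In the calculation, at 2% of the stretch of the path in which the bonds change the electronic energy at B3LYP-D3(BJ)/def2-SVP in the gas phase is 11.3 kcal/mol above the minimum at the reactant end of the path, with C3-C2 at 2.55 Å (bond order 0.01), C4-O7 at 2.46 Å (0.02), C4-C2 at 1.53 Å (1.00), C3-O7 at 1.73 Å (0.66).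

What to look at next is the methyl carbon and its two possible partners, together with the distance from O7 to C4. Toward the product end of the stretch, at 76% of that stretch the energy is 80.3 kcal/mol, with C3-C2 at 2.19 Å (bond order 0.43), C4-O7 at 1.90 Å (0.52), C4-C2 at 2.31 Å (0.19), C3-O7 at 2.49 Å (0.02).

Where does the saddle point lie between these two points? On the computed path, the transition state comes at 68% of the stretch of the path in which the bonds change. The blind forecast that the transition state would be central holds: judged by how far the bond changes have come, the transition state is central.

Do the four bonds change as one event or in sequence? For the two bonds at C3, along the path C3-C2 lags behind C3-O7. For the two bonds that break, along the path C3-O7 changes before C4-C2. On the two carbon-carbon bonds, the blind forecast that C4-C2 would change before C3-C2 along the path has the numbers leaning in its favour: they put C4-C2 ahead, though not by enough on every measure for a firm call. As to the form of the path as a whole, the forecast that the path would run in two stages does not hold: the path has a single stage.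

There remains the height of the saddle point. The path's own energies yield a barrier of 84.8 kcal/mol in electronic energy above the minimum at the reactant end of the path at B3LYP-D3(BJ)/def2-SVP in the gas phase. A single-point evaluation on the same geometries returns a barrier of 92.8 kcal/mol in electronic energy above the minimum at the reactant end of the path at ωB97M-V/def2-TZVP//B3LYP-D3(BJ)/def2-SVP in the gas phase. The blind forecast of 50.0 kcal/mol for the barrier in electronic energy above the minimum at the reactant end of the path at B3LYP-D3(BJ)/def2-SVP in the gas phase came out 34.8 kcal/mol too low.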